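What could the forecaster see? It had the drawn structures, the bonds that change, the level and the medium. It had no number of the calculation. The reaction as drawn is `c12cncn1c(/C(C(=O)OCC)=C(/O)OCC)n[n:5][cH:3]2.[Br:4][CH2:9]C=C>>CCO/C(=C(/C(=O)OCC)c1n[n+:5]([cH:3]c2cncn21)[CH2:9]C=C)O.[Br-:4]`.

What happens here is an SN2 attack on an alkyl halide by a pyridine-type nitrogen.

The substrate carries N5 in a fused ring system, and the allyl bromide carries C9 and Br4. N5-C9 forms and C9-Br4 breaks. Both reactants are drawn neutral, while the products are a cation with a formal positive charge on N5 and the bromide anion.

What should such a step cost? The forecaster reasoned that turning two neutral partners into a cation and an anion would be costly. The forecaster expected the vinyl group beside C9 to lower the barrier. It reasoned that the neighbouring ring nitrogen and the electron-poor ring would weaken N5 as a nucleophile. It judged that the help and the weakness would roughly cancel, with some net gain. It pictured a late transition state, with C9-Br4 stretched and N5-C9 substantially developed.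

Before any height can be named, the source of the energies has to be known. The source of the energies and geometries is the neural network potential OrbMol v2. Gas-phase electronic energy is meant, measured from the two partners' complex, save where noted.

How high, then, is the barrier? The calculation arrives at a barrier that comes to 31.0 kcal/mol. The blind forecast of 21.0 kcal/mol for the barrier proved 10.0 kcal/mol too low. The path was traced from one initial conformer.

Next comes the arrangement around C9: the computed structure shows N5-C9-Br4 at 169° at the transition state.

GFN2-xTB provided charges and Wiberg bond orders. Has charge moved between the two reactants? The substrate has given up charge at the saddle point, and the allyl bromide has taken up charge at the saddle point.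

What, then, do the changing bonds look like? The saddle point has a bond order of 0.34 for N5-C9 at the transition state and a bond order of 0.48 for C9-Br4. The ring bond N5-C3 shows a bond order of 1.60 for N5-C3.

The distances have to be asked for separately. For N5-C9 the reference is the product, which has N5-C9 of length 1.47 Å in the path's last minimum. The saddle point has N5-C9 of length 1.94 Å at the saddle. The guess of 2.03 Å for N5-C9 came out 0.09 Å too long.

For C9-Br4 the reference is the reactant, which has C9-Br4 at 1.96 Å at the reactant end of the path. The saddle point has a C9-Br4 distance of 2.51 Å at the saddle point. The guess of 2.55 Å for C9-Br4 came out 0.04 Å too long. The potential approximates ωB97M-V with def2-TZVPD.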